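We begin at the reactant end of the path, with the step on the board: `C[C:7](=[CH2:8])[N-:3][N+:2]#[C:9]c1cccc(F)c1>>C[C:7]1=[N:3][N:2]=[C:9](c2cccc(F)c2)[CH2:8]1`. On the left we read an open chain of five atoms, C8, C7, N3, N2 and C9. C8 is a methylene end, doubly bonded to C7, and C7 also carries a methyl group. N3 sits next to C7 and bears the formal negative charge. N2 bears the formal positive charge and is triply bonded to C9. C9 carries a phenyl ring with a fluorine meta to the point of attachment. On the right stands a ring of five atoms, and both formal charges are gone. C8 is now a ring methylene between C7 and C9, N3 is doubly bonded to C7, and N2 is doubly bonded to C9.

As drawn, from left to right, this step is a 1,5-electrocyclisation of an N-vinyl nitrile imine.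

The new bond is C9-C8, joining the two ends of the chain. As drawn, N3-C7 rises to a double bond, C7-C8 drops to a single bond, and C9-N2 goes from a triple to a double bond. The methyl group and the fluorophenyl ring stay as they are in the drawing.

To say how far a bond has changed we need our terms: bond orders are Wiberg bond orders in the IAO basis and charges are IAO charges. Energies come in as well, and the level is B3LYP-D3(BJ)/def2-SVP in the gas phase and the energies are given in electronic energy, unless something else is named; a barrier is counted from the minimum at the reactant end of the path.

Our eyes go to C9 and C8: the point at 1% of the stretch of the path in which the bonds change has an electronic energy at B3LYP-D3(BJ)/def2-SVP in the gas phase of 12.5 kcal/mol above the minimum at the reactant end of the path, with 2.73 Å for C9-C8 (bond order 0.11).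

Where does the transition state lie? The transition state lies at 32% of the stretch of the path in which the bonds change. How high is it? The calculation gives a barrier of 17.2 kcal/mol above the minimum at the reactant end of the path, in electronic energy at B3LYP-D3(BJ)/def2-SVP in the gas phase. Beside it stands a barrier of 13.5 kcal/mol above the minimum at the reactant end of the path, in electronic energy at ωB97M-V/def2-TZVP//B3LYP-D3(BJ)/def2-SVP in the gas phase. How far has the bond change come at that transition state? Judged by how far the bond change has come at the transition state, 27% (under 40% early, over 60% late), the transition state is early; the per cent of the stretch says where it lies on the way, which is another measure.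

Where on the stretch does C9-C8 reach the midpoint of its change? C9-C8 is half changed at 49% of the stretch of the path in which the bonds change. The path runs in one stage.

We return to C9-C8: the point at 99% of the stretch of the path in which the bonds change has an electronic energy at B3LYP-D3(BJ)/def2-SVP in the gas phase of 24.0 kcal/mol below the minimum at the reactant end of the path, with 1.66 Å for C9-C8 (bond order 0.96). The path goes on beyond the point at 99% of that stretch: the energy there is still 16.7 kcal/mol above the minimum at the product end of the path. The calculation finds a reaction energy between the minima at the two ends of the path, in electronic energy at B3LYP-D3(BJ)/def2-SVP in the gas phase that comes to -40.7 kcal/mol. B3LYP-D3(BJ)/def2-SVP puts this step's reaction energy too high: on the same geometries ωB97M-V/def2-TZVP gives -52.2 kcal/mol.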